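The question: how high is the barrier of the step below, and how far does that number differ from level to level on one set of geometries?

The reactant `CCOC(=O)c1cc[c:6]([N:3]=[N+:7]=[N-:4])[n:9]c1` carries an azide group on C6, and C6 is bonded to the ring nitrogen N9; the ethyl ester group stands on the ring carbon across the ring from C6. The step reads `CCOC(=O)c1cc[c:6]([N:3]=[N+:7]=[N-:4])[n:9]c1>>CCOC(=O)c1cc[c:6]2[n:3][n:7][n:4][n:9]2c1`. The azide chain runs from C6 through N3 and N7 to its end atom N4, so N4 and N9 are linked through C6, and N9-N4 closes a ring. N9-N4 is the new bond, and no bond breaks. The step drawn here, read from left to right, is an azide-tetrazole ring closure. The drawn product has a five-membered ring fused to the six-membered ring.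

The saddle point and the minima on both sides were optimised at B3LYP-D3(BJ)/def2-SVP, and every other level here is a single point on those geometries. How high is the saddle point at the geometry's own level? What do the other levels give for it, and what do they give for the reaction energy? For the energies, what follows is electronic energy at B3LYP-D3(BJ)/def2-SVP in the gas phase wherever nothing else is named, with each barrier counted from the reactant at its lowest located minimum.

The calculation finds a 20.5 kcal/mol barrier in electronic energy above the reactant at its lowest located minimum at B3LYP-D3(BJ)/def2-SVP in the gas phase. The first single point comes to a 20.4 kcal/mol barrier in electronic energy above the reactant at its lowest located minimum at B3LYP-D3(BJ)/def2-TZVP//B3LYP-D3(BJ)/def2-SVP in the gas phase. The next one yields a 20.0 kcal/mol barrier in electronic energy above the reactant at its lowest located minimum at PBE0-D3(BJ)/def2-TZVP//B3LYP-D3(BJ)/def2-SVP in the gas phase. A third single point gives a 22.0 kcal/mol barrier in electronic energy above the reactant at its lowest located minimum at ωB97X-D/def2-SVP//B3LYP-D3(BJ)/def2-SVP in the gas phase. The fourth stands at a 21.9 kcal/mol barrier in electronic energy above the reactant at its lowest located minimum at ωB97X-D/def2-TZVP//B3LYP-D3(BJ)/def2-SVP in the gas phase. The series closes with a 21.0 kcal/mol barrier in electronic energy above the reactant at its lowest located minimum at ωB97X-D/6-311+G(d,p)//B3LYP-D3(BJ)/def2-SVP in the gas phase.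

Now the two sides of the step, with the levels in the same order. The geometry's own level has a 2.1 kcal/mol reaction energy in electronic energy between the separate, relaxed molecules of the two sides at B3LYP-D3(BJ)/def2-SVP in the gas phase. Its first single point has a 2.2 kcal/mol reaction energy in electronic energy between the separate, relaxed molecules of the two sides at B3LYP-D3(BJ)/def2-TZVP//B3LYP-D3(BJ)/def2-SVP in the gas phase. Next comes a -3.4 kcal/mol reaction energy in electronic energy between the separate, relaxed molecules of the two sides at PBE0-D3(BJ)/def2-TZVP//B3LYP-D3(BJ)/def2-SVP in the gas phase. The third entry is a -2.0 kcal/mol reaction energy in electronic energy between the separate, relaxed molecules of the two sides at ωB97X-D/def2-SVP//B3LYP-D3(BJ)/def2-SVP in the gas phase. The fourth is a -2.1 kcal/mol reaction energy in electronic energy between the separate, relaxed molecules of the two sides at ωB97X-D/def2-TZVP//B3LYP-D3(BJ)/def2-SVP in the gas phase. The series ends on a -2.4 kcal/mol reaction energy in electronic energy between the separate, relaxed molecules of the two sides at ωB97X-D/6-311+G(d,p)//B3LYP-D3(BJ)/def2-SVP in the gas phase.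

What remains is the shift of the barrier at each single point against the geometry's own level. Going from B3LYP-D3(BJ)/def2-SVP to B3LYP-D3(BJ)/def2-TZVP//B3LYP-D3(BJ)/def2-SVP, in electronic energy in the gas phase, moves the barrier, counted from the reactant at its lowest located minimum, by 0.1 kcal/mol, which counts as about the same. Next, going from B3LYP-D3(BJ)/def2-SVP to PBE0-D3(BJ)/def2-TZVP//B3LYP-D3(BJ)/def2-SVP, in electronic energy in the gas phase, moves the barrier, counted from the reactant at its lowest located minimum, by 0.5 kcal/mol, which counts as about the same. For the third single point, going from B3LYP-D3(BJ)/def2-SVP to ωB97X-D/def2-SVP//B3LYP-D3(BJ)/def2-SVP, in electronic energy in the gas phase, raises the barrier, counted from the reactant at its lowest located minimum, by 1.4 kcal/mol. For the fourth, going from B3LYP-D3(BJ)/def2-SVP to ωB97X-D/def2-TZVP//B3LYP-D3(BJ)/def2-SVP, in electronic energy in the gas phase, raises the barrier, counted from the reactant at its lowest located minimum, by 1.4 kcal/mol. Finally, going from B3LYP-D3(BJ)/def2-SVP to ωB97X-D/6-311+G(d,p)//B3LYP-D3(BJ)/def2-SVP, in electronic energy in the gas phase, moves the barrier, counted from the reactant at its lowest located minimum, by 0.5 kcal/mol, which counts as about the same.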